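The propyl member: `CCC[C@@H:6]([SiH3:8])[C:1](C)=[O:4]>>CCC/[CH:6]=[C:1](\C)[O:4][SiH3:8]`

The 4-pyridyl member: `C[C:1](=[O:4])[C@@H:6](c1ccncc1)[SiH3:8]>>C/[C:1]([O:4][SiH3:8])=[CH:6]\c1ccncc1`

Taken from left to right as drawn, the one reaction is a 1,3-shift of a silyl group from carbon to oxygen and so is the other.

Same in both: one molecule on the left-hand side, one on the right-hand side, and the reacting atoms carry the same labels. On the left, each molecule is a ketone: C1 is the carbonyl carbon, with O4 as its oxygen, and its neighbour C6 bears the silyl group through Si8, along with one hydrogen and the group that varies. On the right, each molecule is a silyl enol ether. Bond changes, told once for both members: Si8-O4 forms, Si8-C6 breaks, C6-C1 rises to a double bond, and C1-O4 drops to a single bond. The one thing changed from member to member is the group on C6. In the propyl member it is an open chain of three carbons. In the 4-pyridyl member it is a six-membered ring holding one nitrogen, joined to C6 through the ring carbon opposite that nitrogen. Either way it stands directly on an atom whose bonds change. On the left, that atom is the carbon bonded to Si8 and C1. On the right, it is one end of the new double bond, with C1 at the other end.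

Right-hand side less left-hand side, taken between the reactant and the product, each at its lowest located minimum: that is either member's reaction energy; the four reaction energies are computed at B3LYP-D3(BJ)/def2-SVP for the gas phase; neither kind of energy has structures of its own: structures and harmonic frequencies are those of B3LYP-D3(BJ)/def2-SVP; reaction energies are ranked with their signs, the more negative being the lower, and not ranked at 1.0 kcal/mol or less apart; the conditions behind a free energy are an ideal gas at 1 atm for each molecule, and 298.15 K.

Taken in electronic energy, the reaction energy is -5.7 kcal/mol in the propyl member's case and -8.5 kcal/mol in the 4-pyridyl member's; the two differ by 2.8 kcal/mol, with the 4-pyridyl member the lower.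

For the reaction energy in free energy the calculation returns -5.8 kcal/mol for the propyl member and -7.4 kcal/mol for the 4-pyridyl member; the two differ by 1.6 kcal/mol, with the 4-pyridyl member the lower.

Subtracting the propyl member's reaction energy from the 4-pyridyl member's gives the energy of a formal exchange: the 4-pyridyl member's reaction forwards, the propyl member's backwards.

On going from electronic energy to free energy the reaction energy of the propyl member shifts by -0.1 kcal/mol, the one of the 4-pyridyl member by +1.1 kcal/mol; the difference reads -2.8 kcal/mol in electronic energy and -1.6 kcal/mol in free energy and so changes by 1.2 kcal/mol.

For 196 pairs from 185 reactions of the class, the median sizes are 0.5 kcal/mol for the shift of a reaction energy and 0.6 kcal/mol for the change of a difference; in eight pairs out of ten the change stays at 1.2 kcal/mol or less; a lower member is named in electronic energy in 145 pairs; in free energy that member stays lower in 136, gives way in none, and the call is too close in 9; this pair is part of that count.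

If a further pair from the class is to be judged, no correction is applied: the difference in electronic energy is taken over in free energy, and eight times out of ten that misses by 1.2 kcal/mol or less; the ranking is kept in 136 of 145 ranked pairs; in this class one reaction energy alone shifts no more than a difference changes: 0.5 kcal/mol against 0.6 kcal/mol in the median; the 1.2 kcal/mol reflects how the differences scatter, not how accurate the harmonic treatment is.

For this pair the rule is off by 1.2 kcal/mol, a miss within the 1.2 kcal/mol that covers eight pairs in ten; and the 4-pyridyl member keeps the lower reaction energy from electronic energy to free energy.

How often such an estimate holds was counted on some computed cases of the class; for further cases it may hold less often.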